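`CC1(O)[CH2:8][CH:5]1[OH:3].[H]/[N:7]=[CH:6]\C`

Let us begin with the bonds. C6-C8 and N7-H3 form; C8-C5 and O3-H3 break. Alongside those four, C5-O3 rises to a double bond and C6-N7 drops to a single bond. Here is the reaction as drawn, with the reacting atoms labelled: `CC1(O)[CH2:8][CH:5]1[OH:3].[H]/[N:7]=[CH:6]\C>>CC(O)([CH2:8][CH:6](C)[NH2:7])[CH:5]=[O:3]`.

Take the left side slowly. One partner is a ring of three carbons. C5 carries O3, and O3 carries H3. C8 is the methylene of the ring. The third ring carbon bears a methyl group and a second hydroxyl group, and both stay on it in the product. The other partner is small: N7 is doubly bonded to C6, N7 has a hydrogen of its own, and C6 carries a methyl group and a hydrogen.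

Now the right side. The three-carbon ring is gone. The carbon with the methyl and hydroxyl groups now holds C5 as an aldehyde carbon on one arm and C8 on the other. C8 is joined to C6, and N7 on C6 has become an amino group that holds H3. So H3 moves from O3 to N7, and C8 moves from C5 to C6.

Follow the atoms round: C8, C5, O3, H3, N7, C6, and back to C8. At the transition state these reacting atoms form a ring of six atoms.

We have questions to put to the calculation, and we need its conventions for them. What follows is electronic energy at B3LYP-D3(BJ)/def2-SVP in the gas phase wherever nothing else is named, with each barrier counted from the complex of the two partners. Bond orders are Wiberg bond orders in the IAO basis and charges are IAO charges.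

How high is the transition state? The calculation finds a barrier in electronic energy above the complex of the two partners at B3LYP-D3(BJ)/def2-SVP in the gas phase that comes to 28.0 kcal/mol. Beside it stands a barrier in electronic energy above the complex of the two partners at ωB97M-V/def2-TZVP//B3LYP-D3(BJ)/def2-SVP in the gas phase that comes to 33.6 kcal/mol.

Where does the transition state lie? The transition state lies at 32% of the stretch of the path in which the bonds change. Judged by how far the bond changes have come, the transition state is central.

How do the two bonds at H3 compare at that point? At the transition state, O3-H3 and N7-H3 are about equally far along.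

And the new carbon-carbon bond C6-C8, set beside N7-H3? N7-H3 is further along than C6-C8 at the transition state.

Do the bonds change together or one after the other? Along the path O3-H3 changes before C6-C8, and along the path C6-C8 lags behind N7-H3. Along the path the bonds change in one stage.

Now we walk on along the path and keep our eyes on C8 and two of its carbon neighbours, C5 and C6. 49% into the stretch of the path in which the bonds change, the electronic energy at B3LYP-D3(BJ)/def2-SVP in the gas phase stands at 23.5 kcal/mol above the complex of the two partners; C6-C8 is 2.31 Å long (bond order 0.49), N7-H3 is 1.03 Å long (0.79), C8-C5 is 2.01 Å long (0.30), O3-H3 is 1.65 Å long (0.11).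

The atoms to watch next are O3, H3 and N7, with C8 still in view. 99% into that stretch the energy stands at -4.8 kcal/mol; C6-C8 is 1.75 Å long (bond order 0.90), N7-H3 is 1.01 Å long (0.88), C8-C5 is 2.29 Å long (0.06), O3-H3 is 1.90 Å long (0.04).

Note that the point at 99% of that stretch is not the path's end: its energy stands 22.3 kcal/mol above the minimum at the product end of the path. The calculation gives a reaction energy of -27.1 kcal/mol in electronic energy between the minima at the two ends of the path at B3LYP-D3(BJ)/def2-SVP in the gas phase.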